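Which bonds have to be made and broken to get from one side to the other of `c1cc([C:9]2=[CH:3][CH2:8]O[CH2:5]2)co1>>c1cc(-[c:9]2[cH:3][cH:8]o[cH:5]2)co1.[H][H]`?

As drawn, from left to right, this step is a loss of dihydrogen from a five-membered ring (a 1,4-elimination across the ring).

One bond forms, H5-H8. Two bonds break, C5-H5 and C8-H8. The atoms H5 and H8 leave two different ring carbons and are bonded to each other in the product.

What stands on each side? On the left there is one molecule, a dihydrofuran ring whose carbon C9 carries a furan ring as its substituent. On the right there are two molecules: dihydrogen, and a molecule of two furan rings joined by a carbon-carbon single bond.

What sits at the carbons that give up hydrogen? C5 and C8 are the two ring carbons bonded to the ring oxygen. Each is a methylene carbon in the reactant and carries one hydrogen in the product. C5 is bonded to C9, the carbon with the furan substituent, and C8 is bonded to C3, which carries one hydrogen.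

What becomes of the double bond? In the reactant it lies between C9 and C3. In the product as drawn, C9-C3 drops to a single bond, while C5-C9 and C3-C8 each rise to a double bond.

A reaction energy is the difference between the separate, relaxed molecules of the two sides; the comparison is of electronic energies in the gas phase; the two levels differ in how the energy is computed, not in the structures: the geometries are those of B3LYP-D3(BJ)/def2-SVP.

For this step the calculation gives a reaction energy of 12.9 kcal/mol at B3LYP/def2-SVP and of 14.4 kcal/mol at B3LYP-D3(BJ)/def2-SVP; the shift is +1.5 kcal/mol.

For this class (210 counted steps), the shift has a median of +1.7 kcal/mol, eight of ten from +1.4 kcal/mol to +2.1 kcal/mol; this step is among those counted and lies inside that span.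

For a further step of this class, the class's rule gives that step's reaction energy at B3LYP-D3(BJ)/def2-SVP as the one at B3LYP/def2-SVP plus 1.7 kcal/mol, usually to within 0.4 kcal/mol (how far that span reaches from its median); what the margin covers is the shift's spread among the counted steps, not the error of either level.

On this step: 12.9 kcal/mol plus 1.7 kcal/mol gives 14.6 kcal/mol; the calculation at B3LYP-D3(BJ)/def2-SVP has 14.4 kcal/mol; the two values lie 0.2 kcal/mol apart, inside the margin.

How often such an estimate holds was counted on some computed cases of the class; for further cases it may hold less often.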